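In `Br[c:1]1o[cH:3][cH:9][cH:4]1` a five-membered ring holds one oxygen atom, and that oxygen is bonded to both C1 and C3. C1 bears bromine; C3, C9 and C4 each bear a hydrogen. In `O=C/[CH:7]=[CH:5]/Cl` the double bond C5-C7 carries chlorine on C5 and the aldehyde group on C7. The product `O=C[C@@H:7]1[C@@H:3]2O[C@@:1](Br)([CH:4]=[CH:9]2)[C@H:5]1Cl` shows what must happen: C1-C5 forms and C3-C7 forms, C4-C9 rises to a double bond, and C1-C4, C9-C3 and C5-C7 each drop to a single bond. The oxygen atom ends as a bridge between C1 and C3. At the saddle point, which is exo with the enal s-cis, the reacting atoms form a ring of six.

The forecaster reasoned that the aldehyde group would make the enal a good acceptor for the ring's electrons. It reasoned that the ring should pay for giving up its cyclic conjugation, so that the reaction energy would be negative but damped. The forecaster thought that two halogens on the ends of one forming bond should repel each other, and that this would push the barrier above that of an unsubstituted pair. It expected the same halogen neighbourhood to cost the product some stability.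

A convention comes before any energy: unless something else is named, an energy here is an electronic energy at ωB97M-V/def2-TZVP on geometries from B3LYP-D3(BJ)/def2-SVP in the gas phase, and a barrier is counted from the separated molecules. For this saddle point the calculation finds a 20.2 kcal/mol barrier in electronic energy above the separated molecules at ωB97M-V/def2-TZVP//B3LYP-D3(BJ)/def2-SVP in the gas phase. On the height of the climb, the blind forecast of 21.0 kcal/mol for the barrier in electronic energy above the separated molecules at ωB97M-V/def2-TZVP//B3LYP-D3(BJ)/def2-SVP in the gas phase was 0.8 kcal/mol too high, which counts as a hit. The blind forecast of -9.0 kcal/mol for the reaction energy in electronic energy between the separate, relaxed molecules of the two sides at ωB97M-V/def2-TZVP//B3LYP-D3(BJ)/def2-SVP in the gas phase was 5.7 kcal/mol too high.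

The same saddle point carries other values in other kinds of energy. With vibrational corrections the result is a 21.3 kcal/mol barrier in electronic energy with zero-point energy above the separated molecules at ωB97M-V/def2-TZVP//B3LYP-D3(BJ)/def2-SVP in the gas phase. The enthalpy of activation is the enthalpy of the transition state minus that of the starting molecules, thermal terms included. Its computed value is a 20.6 kcal/mol barrier in enthalpy above the separated molecules at ωB97M-V/def2-TZVP//B3LYP-D3(BJ)/def2-SVP in the gas phase. Next comes a 34.7 kcal/mol barrier in free energy (harmonic, 1 atm) above the separated molecules at ωB97M-V/def2-TZVP//B3LYP-D3(BJ)/def2-SVP in the gas phase. The other treatment of the soft vibrations yields a 35.2 kcal/mol barrier in free energy (low modes after Grimme, 1 atm) above the separated molecules at ωB97M-V/def2-TZVP//B3LYP-D3(BJ)/def2-SVP in the gas phase, and the change of standard state leads to a 33.3 kcal/mol barrier in free energy (low modes after Grimme, 1 M) above the separated molecules at ωB97M-V/def2-TZVP//B3LYP-D3(BJ)/def2-SVP in the gas phase.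

With the geometries kept fixed, the barrier in electronic energy above the separated molecules in the gas phase, always with the saddle point and the minima on both sides as optimised at B3LYP-D3(BJ)/def2-SVP, comes to 16.4 kcal/mol at B3LYP-D3(BJ)/def2-SVP, 26.1 kcal/mol at B3LYP/6-31G(d), 20.8 kcal/mol at B3LYP-D3(BJ)/def2-TZVP, 17.0 kcal/mol at M06-2X/6-31G(d) and 20.2 kcal/mol at ωB97M-V/def2-TZVP. Against the geometry's own level, set against B3LYP-D3(BJ)/def2-SVP, B3LYP/6-31G(d)//B3LYP-D3(BJ)/def2-SVP raises the barrier, counted from the separated molecules, by 9.7 kcal/mol, both in electronic energy in the gas phase. Likewise, set against B3LYP-D3(BJ)/def2-SVP, B3LYP-D3(BJ)/def2-TZVP//B3LYP-D3(BJ)/def2-SVP raises the barrier, counted from the separated molecules, by 4.3 kcal/mol, both in electronic energy in the gas phase. For the remaining functional, set against B3LYP-D3(BJ)/def2-SVP, M06-2X/6-31G(d)//B3LYP-D3(BJ)/def2-SVP moves the barrier, counted from the separated molecules, by 0.5 kcal/mol, which counts as about the same, both in electronic energy in the gas phase. As for the surroundings, going from the gas phase to the SMD (solvation model based on density) continuum model of acetonitrile at B3LYP-D3(BJ)/def2-SVP, in electronic energy, lowers the barrier, counted from the separated molecules, by 1.1 kcal/mol. Finally, going from the gas phase to the SMD (solvation model based on density) continuum model of toluene at B3LYP-D3(BJ)/def2-SVP, in electronic energy, moves the barrier, counted from the separated molecules, by 0.1 kcal/mol, which counts as about the same.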